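Let us begin with what the forecaster could see: the structures, the bonds that change, the level, the medium and the question asked. It could see no number of the calculation, so it had no energy, no length and no bond order to lean on. Here is the step on the board as drawn: `FC/[C:4](=[O+:1]/[O-:2])[CH2:9]F>>FC/[C:4]([O:1][OH:2])=[CH:9]/F`.

As drawn, from left to right, this step is a 1,4-shift of a hydrogen from the syn alkyl group of a carbonyl oxide to its end oxygen.

Let us read the drawing slowly. H9 is bonded to C9, and C9 also carries a fluorine. C9 is bonded to C4, and the other carbon substituent on C4 is a fluoromethyl group. C4 is double-bonded to O1, which carries a positive formal charge. O1 is bonded to O2, the end oxygen, which carries a negative formal charge. H9-O2 forms and H9-C9 breaks. Going by the drawing, C9-C4 rises to a double bond and C4-O1 drops to a single bond.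

Now the forecaster's line of thought. The forecaster reasoned that the fluorine on C9 would make H9 somewhat harder to remove. It thought that this fluorine would also tighten the carbon-hydrogen bond a little. The forecaster reasoned that the fluoromethyl group would draw density from C4 and that O2 would be less basic. Both effects were expected to nudge the barrier up. The forecaster judged that neither effect would be large. The forecaster pictured H9 roughly midway between C9 and O2. It expected H9-O2 to be a little shorter than H9-C9 at the saddle. The forecaster argued that the cyclic arrangement would keep the saddle from being truly early despite an exothermic step. It expected a central transition state.

Now we turn to the calculation, and to the motion at the saddle point. The optimised structure has a single imaginary frequency of 1644i cm-1. H9-O2 makes up 59% of the stretching of the two forming and breaking bonds in the imaginary mode, and H9-C9 makes up 41% of the stretching of the two forming and breaking bonds in the imaginary mode. The path runs in one stage.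

Next we walk along the two bonds to the moving hydrogen. On the carbon side, the calculation has H9-C9 at 1.10 Å at the reactant end of the path and then H9-C9 at 1.37 Å at the transition state. The forecast of 1.32 Å for H9-C9 came out 0.05 Å too short, which counts as a hit.

The oxygen side ends the path with H9-O2 at 0.97 Å at the product end of the path, and the transition state carries H9-O2 at 1.35 Å at the transition state. The forecast of 1.26 Å for H9-O2 came out 0.09 Å too short, which counts as a hit.

Bond orders come next, and bond orders are Wiberg bond orders in the IAO basis and charges are IAO charges, at B3LYP-D3(BJ)/def2-SVP. The calculation finds H9-O2 with a bond order of 0.40 at the transition state and H9-C9 with a bond order of 0.48. Beside them we can write C9-C4 with a bond order of 1.26 and C4-O1 with a bond order of 1.32. How far have the two bonds come? H9-O2 has covered 46% of the way to its product bond order, and H9-C9 has covered 47% of the way to its product bond order. On average the two forming and breaking bonds stand at 47% of their change in bond order. H9-C9 and H9-O2 are about equally far along at the transition state. On the look of the saddle, the blind forecast that the transition state would be central holds: the transition state is central.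

We can also follow the charge on the moving atom, where the calculation has 0.16 e on H9 at the reactant end of the path and then 0.24 e on H9 at the transition state. For the carbon that holds it, the pair is 0.03 e on C9 at the reactant end of the path and -0.03 e on C9 at the transition state.

That leaves the energies, and we fix our conventions on the board: what follows is enthalpy at M06-2X/def2-TZVP on geometries from B3LYP-D3(BJ)/def2-SVP in the gas phase wherever nothing else is named, with each barrier counted from the minimum at the reactant end of the path. Across the whole step, the calculation has a -28.2 kcal/mol reaction energy in enthalpy between the minima at the two ends of the path at M06-2X/def2-TZVP//B3LYP-D3(BJ)/def2-SVP in the gas phase.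

What does a surrounding continuum do to the climb? Going from the gas phase to the SMD (solvation model based on density) continuum model of acetonitrile at B3LYP-D3(BJ)/def2-SVP, in electronic energy, moves the barrier, counted from the reactant at its lowest located minimum, by 0.6 kcal/mol, which counts as about the same. Going from the gas phase to the SMD (solvation model based on density) continuum model of toluene at B3LYP-D3(BJ)/def2-SVP, in electronic energy, moves the barrier, counted from the reactant at its lowest located minimum, by 0.4 kcal/mol, which counts as about the same.

Now we come to the height of the barrier itself. With the saddle point and the minima on both sides kept as optimised at B3LYP-D3(BJ)/def2-SVP, the barrier in enthalpy above the minimum at the reactant end of the path in the gas phase comes to 18.6 kcal/mol at B3LYP-D3(BJ)/def2-SVP, 20.0 kcal/mol at M06-2X/6-31G(d), 18.9 kcal/mol at ωB97X-D/def2-SVP, 20.0 kcal/mol at ωB97X-D/def2-TZVP and 19.1 kcal/mol at M06-2X/def2-TZVP. The blind forecast of 18.0 kcal/mol for the barrier in enthalpy above the minimum at the reactant end of the path at M06-2X/def2-TZVP//B3LYP-D3(BJ)/def2-SVP in the gas phase came out 1.1 kcal/mol too low, which counts as a hit.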